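Where along its path does the saddle point of the step `C[Si:7](C)(C)[N:6]1C[C@H](C(F)F)[C:3]1=[O:8]>>C[Si:7](C)(C)[O:8][C:3]1=[N:6]C[C@@H]1C(F)F` lie, and where does that place this step among the steps of its class?

Si7-O8 has to be made and Si7-N6 has to be broken. These are the one bond that forms and the one bond that breaks. Two further bonds change their order: N6-C3 rises to a double bond, and C3-O8 drops to a single bond. The reactant is `C[Si:7](C)(C)[N:6]1C[C@H](C(F)F)[C:3]1=[O:8]`, and the product is `C[Si:7](C)(C)[O:8][C:3]1=[N:6]C[C@@H]1C(F)F`. The step drawn here, read from left to right, is a 1,3-shift of a silyl group from nitrogen to oxygen.

The reactant is a four-membered cyclic amide with a trimethylsilyl group on its ring nitrogen. Its ring consists of that nitrogen, the carbonyl carbon, a carbon bearing one hydrogen and a difluoromethyl group, and a methylene carbon. The product is a cyclic imidate, again with four ring atoms, and its trimethylsilyl group stands on oxygen.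

Now the reacting atoms, one at a time. In the reactant, N6 has three neighbours: Si7, C3 and the ring methylene carbon. C3 is the carbonyl carbon, with O8 as its oxygen, and its other neighbours are N6 and the ring carbon that bears the difluoromethyl group. O8 is bonded to C3 alone. Si7 bears three methyl groups, and these stay on it throughout the step.

In the product, O8 is bonded to both C3 and Si7. N6 has two neighbours, C3 through a double bond and the ring methylene carbon through a single bond, and it bears no substituent. C3 keeps its three neighbours, namely N6, O8 and the ring carbon with the difluoromethyl group.

C3 stands between N6 and O8 in both structures, so the silyl group passes from one neighbour of C3 to the other, and C3 stays bonded to both atoms. The difluoromethyl group sits next to C3 on both sides of the arrow, and none of its bonds is among those that change. The ring stays closed. Both structures are neutral, and neither carries a formal charge on any atom.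

How far a bond has come means the share that it has made of its change in Wiberg bond order between the path's two ends; energies are electronic, at B3LYP-D3(BJ)/def2-SVP, in the gas phase, counted from the minimum at the reactant end of the path. 39.6 kcal/mol up to the saddle point, +12.7 kcal/mol from end to end of the path. The saddle point in numbers: Si7-O8 2.11 Å (bond order 0.34) and Si7-N6 2.15 Å (bond order 0.41). On the mean the two forming and breaking bonds have come 49% of their way at the saddle point; the 46 steps of its class computed alike show a median of 51%, eight of ten between 48% and 55%: this step lies at the lower edge of that span. Cut in two at their median reaction energy, +9.2 kcal/mol, these steps part so: the less uphill half has its saddle points at a median of 49%, the other half at 53%: in this class the bonds have come less far at the saddle points of the less uphill steps; this step is of the more uphill half. From class to class: of the 87 classes computed alike, the third whose median reaction energies are the most downhill (-107.9 kcal/mol to -31.5 kcal/mol) has its classes' saddle points at a median of 27%, the middle third 39%, the third at the uphill end (-9.5 kcal/mol to +39.7 kcal/mol) 51%; this step's class, at +9.2 kcal/mol, is of the last third; for related steps textbooks know this direction, the more downhill the earlier the saddle point, as the Hammond postulate.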